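I start with what is drawn. The first molecule is `Cl[C:4]#[N+:9][O-:2]`: C4 carries a chlorine, N9 sits between C4 and O2, and the formal charges stand on N9 and O2. The second is `COC(=O)[C:1]#[C:6]C(F)(F)F`: C1 bears the methyl ester group, C6 bears the trifluoromethyl group. The product is `COC(=O)[c:1]1[o:2][n:9][c:4](Cl)[c:6]1C(F)(F)F`, a ring of five atoms as drawn. C4-C6 forms. O2-C1 forms. At the saddle point the reacting atoms make a ring of five atoms. That fixes which end goes where: the oxygen end goes to the ester carbon, the chlorine-bearing carbon to the trifluoromethyl carbon.

How high is the climb? The forecaster reasoned that both alkyne carbons and the chlorine-bearing partner were electron-poor, so that neither orbital pairing would be strongly helped. It thought that the trifluoromethyl group and the chlorine would resist the approach of their two carbons. The forecaster argued that the linear three-atom unit would need only slight bending, and it expected the barrier to stay on the low side without vanishing. For the reaction energy, the forecaster reasoned that two new sigma bonds would be bought with two pi bonds, and that the conjugated ring would add stabilisation. A strongly downhill step was expected.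

Now I need a convention: unless something else is named, an energy here is an electronic energy at ωB97M-V/def2-TZVP on geometries from B3LYP-D3(BJ)/def2-SVP in the gas phase, and a barrier is counted from the separated molecules. For this saddle point I get a 7.1 kcal/mol barrier in electronic energy above the separated molecules at ωB97M-V/def2-TZVP//B3LYP-D3(BJ)/def2-SVP in the gas phase. On the barrier, the blind forecast of 13.0 kcal/mol for the barrier in electronic energy above the separated molecules at ωB97M-V/def2-TZVP//B3LYP-D3(BJ)/def2-SVP in the gas phase came out 5.9 kcal/mol too high. The products side lies at a -97.0 kcal/mol reaction energy in electronic energy between the separate, relaxed molecules of the two sides at ωB97M-V/def2-TZVP//B3LYP-D3(BJ)/def2-SVP in the gas phase. The blind forecast of -65.0 kcal/mol for the reaction energy in electronic energy between the separate, relaxed molecules of the two sides at ωB97M-V/def2-TZVP//B3LYP-D3(BJ)/def2-SVP in the gas phase came out 32.0 kcal/mol too high.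

Next I walk through the kinds of energy. With zero-point energy the same saddle point shows a 7.7 kcal/mol barrier in electronic energy with zero-point energy above the separated molecules at ωB97M-V/def2-TZVP//B3LYP-D3(BJ)/def2-SVP in the gas phase. The enthalpy version is a 6.9 kcal/mol barrier in enthalpy above the separated molecules at ωB97M-V/def2-TZVP//B3LYP-D3(BJ)/def2-SVP in the gas phase. The free energy of activation is the free energy of the saddle point minus that of the starting molecules, with thermal and entropy terms included at a chosen standard state. Here that means a 22.7 kcal/mol barrier in free energy (harmonic, 1 atm) above the separated molecules at ωB97M-V/def2-TZVP//B3LYP-D3(BJ)/def2-SVP in the gas phase. For the step between the two kinds, going from electronic energy to free energy (harmonic, 1 atm) at B3LYP-D3(BJ)/def2-SVP in the gas phase raises the barrier, counted from the separated molecules, by 15.6 kcal/mol. I treat the low modes differently and find a 21.4 kcal/mol barrier in free energy (low modes after Grimme, 1 atm) above the separated molecules at ωB97M-V/def2-TZVP//B3LYP-D3(BJ)/def2-SVP in the gas phase. I change the standard state as well and arrive at a 19.5 kcal/mol barrier in free energy (low modes after Grimme, 1 M) above the separated molecules at ωB97M-V/def2-TZVP//B3LYP-D3(BJ)/def2-SVP in the gas phase.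

Then the level of theory, geometries untouched: on the geometries optimised at B3LYP-D3(BJ)/def2-SVP, the saddle point's and those of the minima on both sides, the barrier in electronic energy above the separated molecules in the gas phase comes to 2.7 kcal/mol at B3LYP-D3(BJ)/def2-SVP, 3.2 kcal/mol at PBE0-D3(BJ)/def2-SVP, 5.7 kcal/mol at PBE0-D3(BJ)/def2-TZVP, 7.2 kcal/mol at ωB97X-D/def2-SVP and 7.1 kcal/mol at ωB97M-V/def2-TZVP. Against the geometry's own level, in electronic energy in the gas phase, the change from B3LYP-D3(BJ)/def2-SVP to PBE0-D3(BJ)/def2-TZVP//B3LYP-D3(BJ)/def2-SVP raises the barrier, counted from the separated molecules, by 3.0 kcal/mol. One more comparison: in electronic energy in the gas phase, the change from B3LYP-D3(BJ)/def2-SVP to ωB97X-D/def2-SVP//B3LYP-D3(BJ)/def2-SVP raises the barrier, counted from the separated molecules, by 4.5 kcal/mol.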